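On the tetrazole `C[n:2]1[n:7][n:9][c:6](-c2ccncc2)[n:8]1` a methyl group sits on N2 and a pyridine ring sits on C6, joined through the ring carbon opposite the pyridine nitrogen. Those are the two substituents, and the other three atoms of the tetrazole ring carry no group at all. That ring has five atoms, four nitrogens and one carbon. Going round it from the nitrogen with the methyl group, the order is N2, N7, N9, C6, N8 and back to N2. N7 and N9 are therefore two bare nitrogens side by side, and N8 is a third bare nitrogen, placed between N2 and C6. With labels on the reacting atoms, the change as drawn is `C[n:2]1[n:7][n:9][c:6](-c2ccncc2)[n:8]1>>C[N-:2][N+:8]#[C:6]c1ccncc1.[N:7]#[N:9]`. As drawn, from left to right, this step is a loss of dinitrogen from a 2,5-disubstituted tetrazole to a nitrile imine.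

As a synthetic chemist I read the change off the ring. C6-N9 breaks and N2-N7 breaks. These are the two ring bonds that tie the N7 and N9 pair to the rest of the molecule, one at each end of the pair. Each of them starts from a ring atom that carries a substituent: C6-N9 from the carbon with the pyridine ring, N2-N7 from the nitrogen with the methyl group. With both gone, N7 and N9 leave as dinitrogen, `[N:7]#[N:9]`, and N7-N9 is drawn as a triple bond there.

No new bond forms between atoms that were apart in the ring. What remains is `C[N-:2][N+:8]#[C:6]c1ccncc1`, an open chain of N2, N8 and C6 in that order. The methyl group stays on N2, which is drawn with a negative charge. N8 stands in the middle of the chain, bears no group and is drawn with a positive charge. C6-N8 is drawn as a triple bond, and the pyridine ring stays on C6, drawn the same on both sides of the arrow. So one ring goes in, and an open chain with a group at each end comes out, along with dinitrogen.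

How far have C6-N9 and N2-N7 come at the saddle point of this step?

At B3LYP-D3(BJ)/def2-SVP in the gas phase: electronic energies, counted from the minimum at the reactant end of the path; a bond's progress is the share made of its change in Wiberg bond order between the path's two ends. 44.0 kcal/mol is the barrier, +25.1 kcal/mol the reaction energy. At the saddle point C6-N9 measures 1.82 Å (bond order 0.49) and N2-N7 measures 2.21 Å (bond order 0.29). On the mean the two breaking bonds have come 70% of their way at the saddle point; the 278 steps of its class computed alike show a median of 68%, eight of ten between 67% and 71%: this step lies at the upper edge of that span, within a point of its end. These steps split at their median reaction energy, +19.6 kcal/mol: the less uphill half has its saddle points at a median of 68%, the other half at 68%: within a point of each other: in this class the two halves do not part; this step is of the more uphill half. Beside two other classes computed alike, from the most downhill on, each with its median reaction energy and the median of how far the bonds have come at its saddle points: 214 steps of the kind a retro-Diels-Alder loss of dinitrogen from the bicyclic adduct of an azine and an alkene: -35.3 kcal/mol, 39%; 68 steps of the kind a 1,3-dipolar cycloaddition of a diazo compound to a carbonyl group: -10.5 kcal/mol, 42%; this step's own class, 278 steps: +19.6 kcal/mol, 68%. On a next step of this step's class allow for 3 points to either side of the class's median: eight of ten or more of its steps lie within that.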